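The same two molecules stand at the start of all four paths: the diene `CC[C:8]1=[CH:5][CH:2]=[CH:9]C1` and the dienophile `NC(=O)[CH:1]=[CH2:4]`. In the diene, C8 carries the ethyl group, double bonds join C8 to C5 and C2 to C9, and a methylene carbon closes the five-membered ring between C9 and C8. In the dienophile, C1 carries the carbamoyl group and C4 is the methylene end of the double bond. What differs is the pairing of these ends and the way the two molecules meet. On the meta paths, drawn as `CC[C:8]1=[CH:5][CH:2]=[CH:9]C1.NC(=O)[CH:1]=[CH2:4]>>CC[C@:8]12C[C@H:9]([CH:2]=[CH:5]1)[C@H:1](C(N)=O)[CH2:4]2`, C8-C4 and C9-C1 form. On the ortho paths, drawn as `CC[C:8]1=[CH:5][CH:2]=[CH:9]C1.NC(=O)[CH:1]=[CH2:4]>>CC[C@@:8]12C[C@@H:9]([CH:2]=[CH:5]1)[CH2:4][C@@H:1]2C(N)=O`, C8-C1 and C9-C4 form.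

Each pairing comes as an endo and an exo path, the names telling whether the carbamoyl group on the dienophile points towards the diene's two inner carbons or away from them. The products are `CC[C@@:8]12[CH:5]=[CH:2][C@@H:9](C1)[C@H:1](C(N)=O)[CH2:4]2` on the endo meta path, `CC[C@@:8]12[CH:5]=[CH:2][C@@H:9]([CH2:4][C@@H:1]1C(N)=O)C2` on the exo ortho path, `CC[C@:8]12[CH:5]=[CH:2][C@H:9]([CH2:4][C@@H:1]1C(N)=O)C2` on the endo ortho path and `CC[C@@:8]12[CH:5]=[CH:2][C@@H:9](C1)[C@@H:1](C(N)=O)[CH2:4]2` on the exo meta path. On all four, C5-C2 rises to a double bond, and C8-C5, C2-C9 and C4-C1 each drop to a single bond. At each transition state the reacting atoms form a ring of six atoms.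

Three questions stay open. How far have the forming bonds come at each transition state? How high is each barrier? And how evenly do the two new bonds form?

For the bonds and atoms, the charges are IAO charges and the bond orders are of Wiberg's kind, in the IAO basis, at B3LYP-D3(BJ)/def2-SVP. In the calculation, on average the two forming bonds stand at 38% of their change in bond order at the transition state of the endo meta path, and on average the two forming bonds stand at 38% of their change in bond order at the transition state of the exo ortho path. Likewise, on average the two forming bonds stand at 37% of their change in bond order at the transition state of the endo ortho path, and on average the two forming bonds stand at 39% of their change in bond order at the transition state of the exo meta path. The transition state is early in all four paths.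

For the energies, unless the sentence names something else, read every energy as electronic energy at ωB97M-V/def2-TZVP on geometries from B3LYP-D3(BJ)/def2-SVP in the gas phase and every barrier as measured from the separated molecules. The endo meta path has a barrier of 13.3 kcal/mol in electronic energy above the separated molecules at ωB97M-V/def2-TZVP//B3LYP-D3(BJ)/def2-SVP in the gas phase on the endo meta path. The exo ortho path has a barrier of 12.2 kcal/mol in electronic energy above the separated molecules at ωB97M-V/def2-TZVP//B3LYP-D3(BJ)/def2-SVP in the gas phase on the exo ortho path. The endo ortho path has a barrier of 12.2 kcal/mol in electronic energy above the separated molecules at ωB97M-V/def2-TZVP//B3LYP-D3(BJ)/def2-SVP in the gas phase on the endo ortho path. The exo meta path has a barrier of 13.0 kcal/mol in electronic energy above the separated molecules at ωB97M-V/def2-TZVP//B3LYP-D3(BJ)/def2-SVP in the gas phase on the exo meta path.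

Set side by side, the barrier in electronic energy above the separated molecules at ωB97M-V/def2-TZVP//B3LYP-D3(BJ)/def2-SVP in the gas phase of the endo ortho path and that of the exo ortho path lie 0.0 kcal/mol apart, which counts as about the same. As for a verdict on this pair, the exo ortho path and the endo ortho path lie too close to name a winner. Turning to the meta paths, from the endo meta path to the exo ortho path the barrier in electronic energy above the separated molecules at ωB97M-V/def2-TZVP//B3LYP-D3(BJ)/def2-SVP in the gas phase goes down by 1.1 kcal/mol, from 13.3 kcal/mol to 12.2 kcal/mol. For the two exo paths, the barrier in electronic energy above the separated molecules at ωB97M-V/def2-TZVP//B3LYP-D3(BJ)/def2-SVP in the gas phase of the exo meta path and that of the exo ortho path lie 0.8 kcal/mol apart, which counts as about the same. The series as a whole spans a range of 1.1 kcal/mol between the lowest and the highest value of the barrier in electronic energy above the separated molecules at ωB97M-V/def2-TZVP//B3LYP-D3(BJ)/def2-SVP in the gas phase in the series.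

What, then, sets the transition states apart? How evenly the two new bonds form comes next. In rising order of the synchronicity at the transition state: the exo ortho path, 0.75, and the endo ortho path, 0.76, about the same; the endo meta path, 0.85, and the exo meta path, 0.87, about the same. On the ortho paths, which of the two new bonds has come further? C9-C4 is further along than C8-C1 at the transition state of the exo ortho path, and at the transition state of the endo ortho path, C9-C4 is further along than C8-C1.

What charges do the diene's two bonding carbons carry? The calculation has C8 with a charge of 0.04 e at the transition state of the endo meta path and C9 with a charge of -0.12 e. Beside them stand C8 with a charge of 0.06 e at the transition state of the exo ortho path and C9 with a charge of -0.11 e.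

Last come the adducts themselves. In rising order of the reaction energy in electronic energy between the separate, relaxed molecules of the two sides at ωB97M-V/def2-TZVP//B3LYP-D3(BJ)/def2-SVP in the gas phase: the exo meta path, -30.6 kcal/mol, and the exo ortho path, -30.3 kcal/mol, and the endo ortho path, -30.0 kcal/mol, and the endo meta path, -29.9 kcal/mol, about the same.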